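`N#C[C:5]1(C#N)[CH2:6][N:3]1c1cccc(C(F)(F)F)c1`

Which bonds have to be made and broken among N3, C5 and C6 in `N#C[C:5]1(C#N)[CH2:6][N:3]1c1cccc(C(F)(F)F)c1>>N#C[C-:5](C#N)[N+:3](c1cccc(C(F)(F)F)c1)=[CH2:6]`?

The step drawn here, read from left to right, is a ring opening of an aziridine to an azomethine ylide.

C5-C6 is the bond that breaks. N3-C6 is present on both sides of the arrow, drawn single on the left and double on the right: it rises to a double bond. Among these three atoms, no pair that is unbonded on the left becomes bonded on the right. The link from N3 to C5 is drawn single on both sides.

What does the reactant hold at these atoms? N3, C5 and C6 make up a three-membered ring, and the molecule carries no formal charge. C5 bears two cyano groups. C6 is a methylene carbon with its two hydrogens. N3 bears a phenyl ring, and that phenyl ring has a trifluoromethyl group in the meta position to N3.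

Does anything change beyond these atoms? Each cyano group, the phenyl ring and the trifluoromethyl group are drawn unchanged on both sides, and both hydrogens stay on C6. Reactant and product have the same atoms and are isomers.

What is new in the product? The three-membered ring is open, and an open chain of three heavy atoms runs from C6 through N3 to C5. N3 now bears a formal positive charge and the double bond to the methylene end C6. C5 now bears a formal negative charge beside its two cyano groups.

Barriers from the reactant at its lowest located minimum, in electronic energy, in the gas phase, on geometries optimised at B3LYP-D3(BJ)/def2-SVP.

+8.2 kcal/mol: by so much this step's barrier moves from B3LYP-D3(BJ)/def2-SVP, 24.9 kcal/mol, to ωB97M-V/def2-TZVP, 33.1 kcal/mol.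

The class's own record, 57 steps computed alike: a median move of +8.1 kcal/mol, eight of ten from +7.3 kcal/mol to +8.3 kcal/mol: this step lies inside that span.

Add the class's median to a barrier at B3LYP-D3(BJ)/def2-SVP: in eight of ten or more of these steps the sum lay within 0.8 kcal/mol of the barrier at ωB97M-V/def2-TZVP; on a next step of the class allow for as much.

For this step the sum is 33.0 kcal/mol and the barrier at ωB97M-V/def2-TZVP 33.1 kcal/mol: 0.1 kcal/mol apart, within the allowance.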